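`Cl[C:8](=[CH2:2])[CH:3]=[O:5].C1C[CH:9]=[CH:1]O1>>Cl[C:8]1=[CH:3][O:5][C@H:9]2CCO[C@H:1]2[CH2:2]1`

`F[C:8](=[CH2:2])[CH:3]=[O:5].C1C[CH:9]=[CH:1]O1>>F[C:8]1=[CH:3][O:5][C@@H:9]2CCO[C@@H:1]2[CH2:2]1`

Taken from left to right as drawn, each of the two reactions is a hetero-Diels-Alder reaction of a heterodiene with an alkene.

The chloro member and the fluoro member share their alkene: a five-membered ring holding one oxygen, with C1 and C9 as its doubly bonded carbons and C1 attached to the ring oxygen. Both heterodienes are built on the same four-atom chain of O5, C3, C8 and C2, with an aldehyde at one end and a terminal methylene, C2, at the other. The left-hand side of each reaction has these two separate molecules; the right-hand side has one bicyclic molecule. Two bonds are new there, C2-C1 and O5-C9, and they close a six-membered ring of C1, C2, C8, C3, O5 and C9, fused to the five-membered ring at C1-C9. C2-C8, C3-O5 and C1-C9 each drop to a single bond, and C8-C3 rises to a double bond. The one group changed is the halogen on C8: chlorine in the chloro member, fluorine in the fluoro member. It is bonded to C8 on both sides, an atom whose bonds to C2 and C3 change, and it stands one atom away from C2, an end of the new C2-C1 bond.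

Two reaction energies within 1.0 kcal/mol of each other are too close to call; otherwise the more negative one is named as the lower; the four numbers rest on the structures optimised at B3LYP-D3(BJ)/def2-SVP; for both members the reaction energy is taken between the separate, relaxed molecules of the two sides, right-hand side less left-hand side; what is compared throughout is the electronic reaction energy in the gas phase.

For the reaction energy at M06-2X/def2-TZVP the calculation returns -32.4 kcal/mol for the chloro member and -30.2 kcal/mol for the fluoro member: the chloro member is lower in reaction energy by 2.2 kcal/mol.

At ωB97M-V/def2-TZVP, -31.8 kcal/mol is computed as the reaction energy of the chloro member, -29.5 kcal/mol as that of the fluoro member; the two differ by 2.3 kcal/mol, with the chloro member the lower.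

The fluoro member's reaction energy less the chloro member's equals the energy of an exchange on paper, in which the fluoro member's reaction runs forwards and the chloro member's backwards.

The step from M06-2X/def2-TZVP to ωB97M-V/def2-TZVP changes the reaction energy of the chloro member by +0.6 kcal/mol and that of the fluoro member by +0.7 kcal/mol; the difference reads +2.2 kcal/mol at M06-2X/def2-TZVP and +2.3 kcal/mol at ωB97M-V/def2-TZVP and so changes by 0.1 kcal/mol.

The count for this class covers 112 pairs built from 141 reactions: the median shift of a reaction energy is 0.5 kcal/mol in size, the median change of a difference 0.3 kcal/mol; eight in ten differences change by 0.5 kcal/mol or less; ranking is possible at M06-2X/def2-TZVP for 85 pairs: at ωB97M-V/def2-TZVP the ranking comes out the same in 80, opposite in none, too close to call in 5; this pair is one of the pairs counted for the class.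

Looking ahead to the next pair of this class, the difference at M06-2X/def2-TZVP is kept as the estimate at ωB97M-V/def2-TZVP, with 0.5 kcal/mol either way covering eight cases out of ten; of the 85 ranked pairs the ranking survives in 80; for a single reaction energy the median shift is 0.5 kcal/mol: above a difference's 0.3 kcal/mol, yet under twice that; agreement between the two settings is counted; the accuracy of either level is a separate matter.

In this pair the difference changes by 0.1 kcal/mol, within the rule's 0.5 kcal/mol; and the chloro member keeps the lower reaction energy from M06-2X/def2-TZVP to ωB97M-V/def2-TZVP.

How often such an estimate holds was counted on some computed cases of the class; for further cases it may hold less often.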